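`CC(C)[N:4]=[N+:7]=[N-:5].c1coc(C[C:1]#[CH:2])n1>>CC(C)[n:4]1[n:7][n:5][cH:2][c:1]1Cc1ncco1`

`C[N:4]=[N+:7]=[N-:5].c1coc(C[C:1]#[CH:2])n1>>C[n:4]1[n:7][n:5][cH:2][c:1]1Cc1ncco1`

The pair shown is made of two reactions of a single class: from left to right as drawn, a 1,3-dipolar cycloaddition of an azide to an alkyne each time.

One thing separates the two drawings: the isopropyl member carries an isopropyl group where the methyl member carries a methyl group. Each left-hand side holds two molecules. One is an azide, a chain of three nitrogens, N4, N7 and N5, with the changed group on N4. The other, common to both members, is a terminal alkyne: a triple bond C1-C2, with C2 bearing its hydrogen and C1 joined through a methylene carbon to an oxazole ring. Each right-hand side holds one molecule, built on a five-membered ring of N4, N7, N5, C2 and C1. That ring has two bonds that the left-hand side lacks: N4-C1 and N5-C2. The drawing shows no link between two atoms cut, but the triple bond of C1-C2 is gone, and so is the open azide chain. The changed group sits directly on N4 on both sides, so it stands on an atom whose bonds change. On the right, N4 is a ring nitrogen bonded to C1, which puts the group next to C1, the carbon holding the methylene link to the oxazole.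

Which member has the lower, that is the more negative, reaction energy is said only for differences above 1.0 kcal/mol; gas phase and electronic energy are common to the four reaction energies; one definition serves both members: right-hand side less left-hand side, taken between the separate, relaxed molecules of the two sides; the structures of reactants and products were optimised once, at B3LYP-D3(BJ)/def2-SVP, and both levels use them.

For the reaction energy at B3LYP/def2-SVP the calculation returns -69.6 kcal/mol for the isopropyl member and -71.8 kcal/mol for the methyl member; the two differ by 2.2 kcal/mol, with the methyl member the lower.

At B3LYP-D3(BJ)/def2-SVP the reaction energy of the isopropyl member is -78.1 kcal/mol and that of the methyl member -78.2 kcal/mol; neither is named as the lower, since 0.1 kcal/mol is too close to call.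

The difference, the methyl member's reaction energy less the isopropyl member's, is itself a reaction energy: that of a formal exchange, the methyl member's reaction run forwards and the isopropyl member's run backwards.

The shifts from B3LYP/def2-SVP to B3LYP-D3(BJ)/def2-SVP are -8.5 kcal/mol (the isopropyl member) and -6.4 kcal/mol (the methyl member); the difference was -2.2 kcal/mol and becomes -0.1 kcal/mol: a change of 2.1 kcal/mol.

From 327 reactions of this class 420 pairs were formed and counted: a pair's difference changes by a median of 0.5 kcal/mol, against 6.4 kcal/mol for a reaction energy alone, both as sizes; in eight pairs out of ten the change is 1.0 kcal/mol or less; ranking is possible at B3LYP/def2-SVP for 267 pairs: at B3LYP-D3(BJ)/def2-SVP the ranking comes out the same in 229, opposite in 3, too close to call in 35; this pair is part of that count.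

In the case of one more pair from this class, no correction is applied: the difference at B3LYP/def2-SVP is taken over at B3LYP-D3(BJ)/def2-SVP, and eight times out of ten that misses by 1.0 kcal/mol or less; in 229 of the 267 ranked pairs the lower member stays the same; the 0.5 kcal/mol of a difference compares with 6.4 kcal/mol for a reaction energy on its own: at least double; what is measured is the change of level, not the error of either level.

The rule, applied to this pair, misses by 2.1 kcal/mol, outside the 1.0 kcal/mol allowed; at B3LYP/def2-SVP the lower reaction energy belongs to the methyl member; at B3LYP-D3(BJ)/def2-SVP the call is too close.

How often such an estimate holds was counted on some computed cases of the class; for further cases it may hold less often.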